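How far apart do the barriers of this hydrogen shift lie when it is computed in two ways, and what should I allow for on a next step of its kind?

Read the groups off the drawing first, `ON=C1C[NH:1][CH2:9]1>>ON=C1C[NH2+:1][CH-:9]1`: C9 is a ring methylene carbon bonded to the ring carbon that carries the oxime group, and N1 is the ring nitrogen beside it. Sorted by what happens to the bonds, this step stands with steps that start from one molecule, from two public data sets, recomputed alike, in which likewise a hydrogen-nitrogen bond forms and a carbon-hydrogen bond breaks. The class takes in which changing bonds share an atom and leaves out all else in a structure; in size the members go up to 9 non-hydrogen atoms.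

The reactant, `ON=C1C[NH:1][CH2:9]1`, is a neutral four-membered ring of one nitrogen and three carbons. N1 bears one hydrogen and has a second ring methylene carbon as its other ring neighbour. C9 bears two hydrogens, one of them H9. The ring carbon across from N1 carries a double bond to an exocyclic nitrogen, and that nitrogen carries a hydroxyl group. The hydrogen H9 stays within the one molecule and shifts between two directly bonded ring atoms: C9-H9 breaks and N1-H9 forms. New in the product, `ON=C1[CH-:9][NH2+:1]C1`, are two formal charges: N1 now bears two hydrogens and a positive charge, and C9 bears one hydrogen and a negative charge.

Electronic energies in the gas phase, barriers from the minimum at the reactant end of the path; both levels on geometries from B3LYP-D3(BJ)/def2-SVP. This step's barrier reads 68.9 kcal/mol at B3LYP-D3(BJ)/def2-SVP and 69.6 kcal/mol at ωB97M-V/def2-TZVP, a move by +0.7 kcal/mol. Of its class 223 steps are computed alike: for them that move has a median of -0.8 kcal/mol, and eight of ten lie between -2.2 kcal/mol and +1.9 kcal/mol: this step lies inside that span. The class's median move, -0.8 kcal/mol, is smaller than the allowance, so it is the allowance that counts; for a next step of this class computed alike, add the class's median to its barrier at B3LYP-D3(BJ)/def2-SVP and allow 2.7 kcal/mol either way for the barrier at ωB97M-V/def2-TZVP: in the class itself that held for eight of ten or more of the steps. With nothing added this step's barriers at B3LYP-D3(BJ)/def2-SVP and at ωB97M-V/def2-TZVP lie 0.7 kcal/mol apart; with the median added the sum reads 68.1 kcal/mol and misses by 1.5 kcal/mol: within the allowance; for this one step adding the median widens the miss. This step is one of the 223 steps counted.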